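Let us start with what the board shows us: `CC[c:4]1o[cH:6][cH:1][cH:2]1.COC(=O)OC[CH:5]=[O:9]>>CC[C@:4]12O[C@H:6]([CH:1]=[CH:2]1)[O:9][C@H:5]2COC(=O)OC`. On the left, the furan ring of `CC[c:4]1[cH:2][cH:1][cH:6]o1` carries an ethyl group on C4, right beside the ring oxygen. C6, on the other side of that oxygen, bears a hydrogen and no other group. In `COC(=O)OC[CH:5]=[O:9]`, the aldehyde carbon C5 holds a hydrogen and a methylene that leads on to a methyl carbonate group, and O9 is the aldehyde oxygen.

Now we compare the two ends of the arrow. Two bonds form, C4-C5 and C6-O9. C5-O9 drops to a single bond, and so do C4-C2 and C1-C6, while C2-C1 rises to a double bond. That closes a new six-membered ring of C4, C5, O9, C6, C1 and C2, and the old ring oxygen remains as a bridge between C4 and C6.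

The step drawn here, read from left to right, is a hetero-Diels-Alder reaction of a diene with a heterodienophile.

How high is the climb to the saddle point? And what becomes of that height as we change the kind of energy we quote?

We fix our convention here: unless something else is named, barriers are counted from the separated molecules and given in electronic energy, in the gas phase, at ωB97M-V/def2-TZVP//B3LYP-D3(BJ)/def2-SVP. The transition state computed for this step is the exo one; the endo one lies lower in energy. For the bare electronic energy, the calculation gives a 23.1 kcal/mol barrier above the separated molecules, in electronic energy at ωB97M-V/def2-TZVP//B3LYP-D3(BJ)/def2-SVP in the gas phase.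

Let us walk along the kinds of energy, one at a time. Zero-point energy is the vibrational energy that a molecule retains even in its lowest vibrational state. With that term included, we arrive at a 24.8 kcal/mol barrier above the separated molecules, in electronic energy with zero-point energy at ωB97M-V/def2-TZVP//B3LYP-D3(BJ)/def2-SVP in the gas phase. Enthalpy comes next, and here we write down a 24.0 kcal/mol barrier above the separated molecules, in enthalpy at ωB97M-V/def2-TZVP//B3LYP-D3(BJ)/def2-SVP in the gas phase.

Now for free energy, where the harmonic treatment yields a 38.2 kcal/mol barrier above the separated molecules, in free energy (harmonic, 1 atm) at ωB97M-V/def2-TZVP//B3LYP-D3(BJ)/def2-SVP in the gas phase. Treating the low modes after Grimme, we have a 39.0 kcal/mol barrier above the separated molecules, in free energy (low modes after Grimme, 1 atm) at ωB97M-V/def2-TZVP//B3LYP-D3(BJ)/def2-SVP in the gas phase.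

The standard state is our remaining choice. In the harmonic treatment, the saddle point stands at a 36.3 kcal/mol barrier above the separated molecules, in free energy (harmonic, 1 M) at ωB97M-V/def2-TZVP//B3LYP-D3(BJ)/def2-SVP in the gas phase. With the low modes after Grimme, we reach a 37.1 kcal/mol barrier above the separated molecules, in free energy (low modes after Grimme, 1 M) at ωB97M-V/def2-TZVP//B3LYP-D3(BJ)/def2-SVP in the gas phase.

Where does the step lead?

The step has a 9.2 kcal/mol reaction energy between the minima at the two ends of the path, in electronic energy at B3LYP-D3(BJ)/def2-SVP in the gas phase.

It also has a 3.2 kcal/mol reaction energy between the minima at the two ends of the path, in electronic energy at ωB97M-V/def2-TZVP//B3LYP-D3(BJ)/def2-SVP in the gas phase.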